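What happens at the reacting atoms of `C=[CH:9]C.[H]/N=[C:4](\C)[N:8](C)N>>C[NH:8]N.[H]/N=[C:4](\C)[C:9](=C)C`, and how far is the barrier of this step corrected? Propene, `C=[CH:9]C`, carries at its central carbon C9 a methyl group, a methylene end joined by the double bond, and H9. In `[H]/N=[C:4](\C)[N:8](C)N`, C4 carries a methyl group, an imine nitrogen with its hydrogen, and N8; N8 in turn carries a methyl group and an amino group. A carbon-carbon bond forms, a hydrogen-nitrogen bond forms, a carbon-hydrogen bond breaks and a carbon-nitrogen bond breaks: this pattern the step shares with the other members of its class, steps that start from two molecules, all from a public data set, all recomputed at one level. The sorting looks at the changing bonds and at which of them share an atom, at nothing beyond in the molecules; the members hold up to 10 non-hydrogen atoms. H9 is the hydrogen that changes partner: the C9-H9 bond breaks and the N8-H9 bond forms. C4 changes partner as well: the N8-C4 bond breaks and the C4-C9 bond forms. Of the reacting atoms, C9 and H9 belong to propene, C4 and N8 to the second molecule; each new bond joins an atom of one molecule to an atom of the other. At the saddle point C9, H9, N8 and C4 form a ring of four atoms. In the product `C[NH:8]N`, N8 now bears the former H9 beside its methyl and amino groups. The product `[H]/N=[C:4](\C)[C:9](=C)C` is an imine in which C4 now bears C9, and C9 now bears C4 beside its methylene end and methyl group. One level throughout, B3LYP-D3(BJ)/def2-SVP, gas phase, geometries and harmonic frequencies included; in this class two molecules meet at the saddle point; each barrier is taken from the separated molecules. At absolute zero the vibrations still hold energy, the zero-point energy; its change up to the saddle point corrects the electronic barrier. This step's barrier: 72.1 kcal/mol in electronic energy, 71.4 kcal/mol with zero-point energy; the correction is -0.7 kcal/mol. Counted over 130 of the class's steps, the correction has a median of -1.6 kcal/mol; the middle four fifths reach from -2.6 kcal/mol to -0.4 kcal/mol; the step told here lies inside that range. With only the electronic barrier of a further step in hand: take off 1.6 kcal/mol, keep 1.2 kcal/mol as margin; at least four of five counted steps lay inside. Applied here the rule yields 70.5 kcal/mol, the calculation 71.4 kcal/mol; that leaves 0.9 kcal/mol, which is inside the margin.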